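The bonds to be made and changed are named by the atom labels of the reaction as drawn: `CC(=O)[N-:9]/[N+:1](C)=[N:2]/C.COC(=O)[CH:3]=[CH2:4]>>COC(=O)[C@H:3]1[N:2](C)[N:1](C)[N:9](C(C)=O)[CH2:4]1`.

The step drawn here, read from left to right, is a 1,3-dipolar cycloaddition of an azimine to an alkene.

The left side has two molecules. The azimine is an open chain of three nitrogens, N9, N1 and N2. N9 at one end bears an acetyl group and a formal negative charge. N1 in the middle bears a methyl group and a formal positive charge, and a double bond joins it to N2, the other end of the chain, which bears a methyl group of its own. The alkene is methyl acrylate: C3 bears the methoxycarbonyl group, C4 is a methylene end, and a double bond joins the two carbons. The right side has one molecule, a saturated five-membered ring of three nitrogens and two carbons, drawn with no formal charge on any atom. Two new bonds join the two molecules of the left side: N2-C3 forms at the methyl-bearing end of the chain, and N9-C4 forms at its acetyl-bearing end. N2-N1 drops to a single bond, and C3-C4 drops to a single bond. C3 is a stereocentre in the ring, drawn with a defined configuration.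

Throughout this class two molecules become one; the geometries, the harmonic frequencies and the energies all come from one level, B3LYP-D3(BJ)/def2-SVP in the gas phase; both reaction energies are taken between the separate, relaxed molecules of the two sides, the reactant side's energy being taken off the product side's. A correction of +4.7 kcal/mol leads from this step's reaction energy of -48.0 kcal/mol in electronic energy to -43.3 kcal/mol with zero-point energy. The correction is a change in zero-point energy, the energy that every vibration keeps even at absolute zero: two molecules end as one, so free motion has turned into further vibrations, and the product side holds more zero-point energy. Whatever the class, over 22,029 computed steps in which two molecules become one, the largest with 28 non-hydrogen atoms, the corrections have their median at +4.5 kcal/mol; +3.4 kcal/mol to +5.6 kcal/mol holds four in five; so a step of no known class is estimated by its electronic reaction energy plus 4.5 kcal/mol, with 1.1 kcal/mol as the margin. That margin comes from the classes counted, most of them cycloadditions, and holds less often outside them. Counting this class alone, 232 steps give a median correction of +4.6 kcal/mol, four in five between +4.2 kcal/mol and +5.1 kcal/mol; this step's own correction lies inside that range. On a further step of the class the estimate of the reaction energy with zero-point energy is its electronic reaction energy plus 4.6 kcal/mol, give or take 0.5 kcal/mol, as far as that range reaches from the median; such a margin covers the correction alone and says nothing of how accurate either reaction energy is. On this step the coarser rule gives -43.5 kcal/mol against -43.3 kcal/mol computed: 0.2 kcal/mol apart, inside the coarser rule's margin of 1.1 kcal/mol. Worked with the class's median, -48.0 kcal/mol plus 4.6 kcal/mol comes to -43.4 kcal/mol, 0.1 kcal/mol from the computed -43.3 kcal/mol, inside the class's margin of 0.5 kcal/mol; here the class's rule comes nearer.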